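Question: from `NC(=O)C=C=O` and `[H][H]`, which bonds change in each of the two channels, and how high is each barrier?

Begin with the groups around the reacting atoms. In the reactant `N[C:7](=O)[CH:1]=[C:5]=[O:3]`, C1 carries one hydrogen, the amide carbon C7 and the cumulated carbon C5. C5 is doubly bonded to C1 on one side and to O3 on the other. C7 carries the amino group and its own carbonyl oxygen. The partner is `[H][H]`, whose single bond Ha-Hb breaks in both channels.

Channel 2 is `NC(=O)[CH:1]=[C:5]=O.[H][H]>>NC(=O)[CH2:1][CH:5]=O`. C1-Ha forms, C5-Hb forms, and C1-C5 drops to a single bond. The four reacting atoms make a ring of four, and the product is one molecule, `NC(=O)CC=O`. Channel 1 is `N[C:7](=O)[CH:1]=[C:5]=[O:3].[H][H]>>N[CH:7]=O.[OH:3][C:5]#[CH:1]`. C7-Hb forms, O3-Ha forms, C7-C1 breaks, C1-C5 rises to a triple bond, and C5-O3 drops to a single bond. The reacting atoms make a ring of six, and the products are two molecules, `NC=O` and `C#CO`.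

From the structures alone, the forecaster reasoned that a four-membered arrangement would be tight and poorly matched in its orbitals. The forecaster pictured the six-membered arrangement as a conjugated relay that should be easier to reach. The forecaster thought that the products of channel 1 would be the poorer ones in energy, but it reasoned that barriers of this kind should go with ring size and orbital matching. The forecaster expected that channel 1 would have the lower barrier by a clear margin.

Now the saddle points. On the terms used: the bond orders are of Wiberg's kind, in the IAO basis and the charges are IAO charges, at B3LYP-D3(BJ)/def2-SVP on the data set's geometries. For channel 2 the calculation gives lengths of 1.69 Å for C1-Ha and 1.28 Å for C5-Hb and 1.05 Å for Ha-Hb at the transition state of channel 2. On the two new bonds to carbon: at the transition state of channel 2, C1-Ha is less advanced than C5-Hb. The hydrogens there carry a charge of 0.25 e on Ha at the transition state of channel 2 and a charge of 0.10 e on Hb. For channel 1 the calculation gives lengths of 1.47 Å for C7-Hb and 1.38 Å for O3-Ha and 0.92 Å for Ha-Hb and 2.22 Å for C7-C1 at the transition state of channel 1. On the breaking carbon-carbon bond: C7-C1 is further along than C7-Hb at the transition state of channel 1, and at the transition state of channel 1, O3-Ha is less advanced than C7-C1. The hydrogens there carry a charge of 0.18 e on Ha at the transition state of channel 1 and a charge of -0.05 e on Hb. On the position of the saddle points: the transition state is central in both channels.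

For the energies, what follows is electronic energy at B3LYP-D3/TZVP in the gas phase wherever nothing else is named, with each barrier counted from the separate reactants, each as the data set optimised it on its own. The energies are the RGD1 data set's own, at B3LYP-D3/TZVP; the set assigned each saddle point to its reaction with a trained classifier and reports no path followed from any of them at a DFT level; bond orders and charges are ours, at B3LYP-D3(BJ)/def2-SVP on the data set's geometries. On the two barriers: the blind forecast that channel 1 would have the lower barrier does not hold: the barrier in electronic energy at B3LYP-D3/TZVP in the gas phase (above the separate reactants, each as the data set optimised it on its own) on channel 1, 78.5 kcal/mol, is higher than that on channel 2, 53.0 kcal/mol. The calculation finds that the barrier in electronic energy at B3LYP-D3/TZVP in the gas phase (above the separate reactants, each as the data set optimised it on its own) of channel 2 lies 25.5 kcal/mol below that of channel 1. On that basis channel 2 is favoured over channel 1, of the channels that the data set holds from this reactant. On the size of the gap: the blind forecast of 12.0 kcal/mol for the gap by which channel 1 would lie below the other, both barriers taken in electronic energy at B3LYP-D3/TZVP in the gas phase (above the separate reactants, each as the data set optimised it on its own), came out 37.5 kcal/mol too large. For the two product sides the calculation finds that the reaction energy in electronic energy at B3LYP-D3/TZVP in the gas phase (between the molecules of the two sides, each as the data set optimised it on its own) on channel 1, 29.3 kcal/mol, is higher than that on channel 2, -31.3 kcal/mol.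

What sets the two saddle points apart in the bond that both channels break? The calculation finds that Ha-Hb at the transition state of channel 2, 1.05 Å, is longer than that bond at the transition state of channel 1, 0.92 Å. In this pair the lower barrier in electronic energy at B3LYP-D3/TZVP in the gas phase goes with the longer Ha-Hb distance at the transition state.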